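The forecaster's first thought, as I retell it, was that this should be a cycloaddition in which a dipole meets an alkene. I follow that thought before I touch any number. The forecaster reasoned that the carbon end of the diazo unit would act as the nucleophilic end. It reasoned that the terminal nitrogen would act as the electrophilic end. The forecaster pictured the aldehyde as conjugated with the alkene, so that the carbon with the two methyl groups should be the electron-poor position. The forecaster concluded that the carbon-carbon contact would be the tighter of the two at the saddle point, and that the nitrogen-carbon contact would be the longer one.

Then the barrier. The forecaster argued that the two methyl groups on the alkene carbon should hamper the approach and should feed electron density into the alkene. It thought that a trisubstituted alkene would give up more on becoming saturated. Both points were expected to push the barrier up. Against that, the forecaster thought the conjugated aldehyde would keep the frontier-orbital gap small. It also expected a strongly exothermic reaction, since two sigma bonds would replace two pi bonds. From that exothermicity the forecaster inferred that the transition state should come early, with long forming bonds.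

Now I go through it myself, one step at a time. I start with names: partner A is `C[CH:9]=[N+:3]=[N-:7]`, which bears N3, N7 and C9, and partner B is `C[C:8](C)=[CH:1]C=O`, which bears C1 and C8. The whole change is `C[CH:9]=[N+:3]=[N-:7].C[C:8](C)=[CH:1]C=O>>C[C@H:9]1[N:3]=[N:7][C@@H:1](C=O)[C:8]1(C)C`. I read the drawing. C9-C8 forms. N7-C1 forms. C9 is joined to N3 and N3 to N7, and C8 is joined to C1, so a ring closes. The reacting atoms form a ring of five atoms at the transition state, and the aldehyde's carbonyl group is s-cis to the reacting double bond beside it. The product is `C[C@H]1N=N[C@@H](C=O)C1(C)C`.

Geometry comes next. I ask how close C9 and C8 are at the saddle point. The optimised structure has C9-C8 at 2.15 Å at the transition state. On that distance, the forecast of 2.30 Å for C9-C8 came out 0.15 Å too long, which counts as a hit. I commit to that and move to the other contact. The same structure shows N7-C1 at 2.47 Å. The forecast of 2.60 Å for N7-C1 came out 0.13 Å too long, which counts as a hit. For scale I note the end of the path, where I find C9-C8 at 1.56 Å at the product end of the path and N7-C1 at 1.52 Å.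

How far have the bonds come? I need a convention here: charges are IAO charges and bond orders are Wiberg bond orders in the IAO basis, at B3LYP-D3(BJ)/def2-SVP. With that fixed, C9-C8 has covered 42% of the way to its product bond order at the transition state, and N7-C1 has covered 21% of the way to its product bond order. I also take the mean: on average the two forming bonds stand at 32% of their change in bond order. Where on the path does the saddle point lie? The blind forecast that the transition state would be early holds: this is an early transition state.

What moves between the two molecules? In the calculation, partner A has given up 0.20 e of charge at the transition state, and partner B has taken up 0.20 e of charge at the transition state.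

Now the energies. I fix the convention once: unless something else is named, an energy here is an electronic energy at ωB97M-V/def2-TZVP on geometries from B3LYP-D3(BJ)/def2-SVP in the gas phase, and a barrier is counted from the complex of the two partners. I look at the end of the path and find a reaction energy in electronic energy between the minima at the two ends of the path at ωB97M-V/def2-TZVP//B3LYP-D3(BJ)/def2-SVP in the gas phase that comes to -27.9 kcal/mol. What does bending each molecule cost? The electronic distortion energy of partner A at B3LYP-D3(BJ)/def2-SVP in the gas phase, 15.6 kcal/mol, is larger than that of partner B, 13.7 kcal/mol. Set against these costs is an electronic interaction energy of -21.5 kcal/mol between the two distorted partners at the transition state at B3LYP-D3(BJ)/def2-SVP in the gas phase.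

One question is left: how high is the climb from the complex? The computed answer is a barrier in electronic energy above the complex of the two partners at ωB97M-V/def2-TZVP//B3LYP-D3(BJ)/def2-SVP in the gas phase that comes to 16.1 kcal/mol. For this height, the blind forecast of 14.5 kcal/mol for the barrier in electronic energy above the complex of the two partners at ωB97M-V/def2-TZVP//B3LYP-D3(BJ)/def2-SVP in the gas phase came out 1.6 kcal/mol too low, which counts as a hit.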